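`CC(C)[N:2]=[N+:3]=[N-:4].CCO[C:9](C)=[CH2:8]`

Five atoms make up the ring in which the bonds change: three nitrogens of the azide, N2, N3 and N4, and two carbons of the alkene, C8 and C9. Here is the reaction as drawn, with labels on the atoms that take part: `CC(C)[N:2]=[N+:3]=[N-:4].CCO[C:9](C)=[CH2:8]>>CCO[C@@:9]1(C)[N:4]=[N:3][N:2](C(C)C)[CH2:8]1`.

The step drawn here, read from left to right, is a 1,3-dipolar cycloaddition of an azide to an alkene.

Take the two partners one at a time. In the azide `CC(C)[N:2]=[N+:3]=[N-:4]`, an isopropyl group hangs on N2, N3 carries the formal plus charge, and N4, the terminal nitrogen, carries the formal minus charge. In the alkene `[CH2:8]=[C:9](C)OCC`, C8 is a bare methylene end with two hydrogens, while C9 carries a methyl group and an ethoxy group.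

The right-hand side of the drawing tells which ends meet: N2 is joined to C8, and N4 to C9. So the nitrogen with the isopropyl group ends up on the methylene carbon, and the terminal nitrogen on the carbon with the ethoxy and methyl groups. That carbon, C9, now has four different neighbours. Two new bonds form, N2-C8 and N4-C9. C8-C9 drops to a single bond, and N2-N3 drops to a single bond as well. The drawn ring is `CCO[C@:9]1(C)[CH2:8][N:2](C(C)C)[N:3]=[N:4]1`, with N3 and N4 joined by a double bond.

The drawing stops there. What it leaves open is a matter of energy and of timing, and for both I need the calculation. What follows is electronic energy at B3LYP-D3(BJ)/def2-SVP in the gas phase, with each barrier counted from the complex of the two partners, wherever nothing else is named. The bond orders are of Wiberg's kind, in the IAO basis.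

The pairs to watch along the path are N2 with C8 and N4 with C9. Once 23% of the stretch of the path in which the bonds change lies behind, the electronic energy at B3LYP-D3(BJ)/def2-SVP in the gas phase has come to 22.9 kcal/mol above the complex of the two partners; N2-C8 measures 2.30 Å (bond order 0.16), N4-C9 measures 2.38 Å (0.15).

Where does the transition state lie? The transition state lies at 42% of the stretch of the path in which the bonds change.

How high is it? The calculation arrives at a barrier that comes to 26.4 kcal/mol above the complex of the two partners, in electronic energy at B3LYP-D3(BJ)/def2-SVP in the gas phase. Right beside it stands a barrier that comes to 30.8 kcal/mol above the complex of the two partners, in electronic energy at ωB97M-V/def2-TZVP//B3LYP-D3(BJ)/def2-SVP in the gas phase.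

Is that transition state early or late? Early or late is judged here by the bond orders: on average the two forming bonds have come 36% of their way at the transition state (early under 40%, late over 60%), which makes it early; the place on the way, in per cent of the stretch, is a second measure.

Do N2-C8 and N4-C9 change together or one after the other? Along the path N2-C8 and N4-C9 change together. Along the path the bonds change in one stage. For each bond on its own, N2-C8 reaches half of its change at 52% of the stretch of the path in which the bonds change, and N4-C9 reaches half of its change at 54% of that stretch.

The same two bonds once more, on the other side of the barrier. Once 99% of the stretch of the path in which the bonds change lies behind, the electronic energy at B3LYP-D3(BJ)/def2-SVP in the gas phase has come to 8.1 kcal/mol below the complex of the two partners; N2-C8 measures 1.55 Å (bond order 0.94), N4-C9 measures 1.59 Å (0.89).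

At 99% of that stretch the path is not yet at its end: the energy there lies 9.6 kcal/mol above the minimum at the product end of the path. The whole step comes out at a reaction energy that comes to -17.7 kcal/mol between the minima at the two ends of the path, in electronic energy at B3LYP-D3(BJ)/def2-SVP in the gas phase.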